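What barrier and what transition state does the step `[H]/[N:8]=[N:5]/[CH:3]=[CH:1]/C(O)[CH2:2]C>>C[CH:2]1C(O)[CH:1]1/[CH:3]=[N:5]\[NH2:8]` have?

The forecaster saw the structures, the bonds that change, the level and the medium; it saw no number of the calculation. The drawing gives the following connections. C2 is a methylene carbon that bears a methyl group and H2, and it is bonded to the carbon with the hydroxyl group. That carbon is bonded in turn to C1. C1 is doubly bonded to C3, C3 is singly bonded to N5, and N5 is doubly bonded to N8, which carries one hydrogen in the reactant. In the product, C1, C2 and the hydroxyl-bearing carbon make a three-membered ring, and N8 carries two hydrogens. So H2 passes from C2 to N8: C2-H2 breaks, N8-H2 forms and C2-C1 forms. C3-C1 drops to a single bond, C3-N5 rises to a double bond and N5-N8 drops to a single bond. The reacting atoms H2, C2, C1, C3, N5 and N8 form a ring of six atoms at the transition state.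

The forecaster reasoned that closing the small ring should already cost energy at the transition state. It thought that C2-H2 should be a strong bond at an unactivated methylene position next to a methyl group. The forecaster argued that the new N8-H2 bond and the conjugated C3-N5 double bond should make the product more stable than the reactant. The forecaster concluded that the barrier should be typical of thermal hydrogen shifts with ring closure. The forecaster reasoned that a product more stable than the reactant should bring a central transition state. It expected C2-C1 to be still long at that point and H2 to be shared between C2 and N8.

Now to the calculation: the level is ωB97M-V/def2-TZVP//B3LYP-D3(BJ)/def2-SVP in the gas phase and the energies are given in electronic energy, unless something else is named; a barrier is counted from the minimum at the reactant end of the path. The path has a single stage, and its saddle point has a single imaginary frequency of 1200i cm-1. N8-H2 makes up 51% of the stretching of the three forming and breaking bonds in the imaginary mode, C2-H2 makes up 48% of the stretching of the three forming and breaking bonds in the imaginary mode and C2-C1 makes up 1% of the stretching of the three forming and breaking bonds in the imaginary mode.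

How high is the climb? With the saddle point and the minima on both sides kept as optimised at B3LYP-D3(BJ)/def2-SVP, the barrier in electronic energy above the minimum at the reactant end of the path in the gas phase comes to 47.0 kcal/mol at B3LYP-D3(BJ)/def2-SVP, 49.9 kcal/mol at M06-2X/def2-TZVP and 50.6 kcal/mol at ωB97M-V/def2-TZVP. The blind forecast of 33.0 kcal/mol for the barrier in electronic energy above the minimum at the reactant end of the path at ωB97M-V/def2-TZVP//B3LYP-D3(BJ)/def2-SVP in the gas phase was 17.6 kcal/mol too low.

What does the saddle point look like? The ring bond appears with C2-C1 measuring 1.91 Å at the transition state, set against C2-C1 measuring 1.54 Å at the product end of the path. The blind forecast of 2.15 Å for C2-C1 at the transition state was 0.24 Å too long. The hydrogen in transit starts from C2-H2 measuring 1.11 Å at the reactant end of the path, and the saddle point has C2-H2 measuring 1.31 Å at the transition state. On the nitrogen side the structure has N8-H2 measuring 1.47 Å, set against N8-H2 measuring 1.02 Å at the product end of the path. The blind forecast of 1.30 Å for N8-H2 at the transition state was 0.17 Å too short.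

How far have the bonds come? For this question, by bond order is meant the Wiberg bond order in the IAO basis, by charge the IAO charge, at B3LYP-D3(BJ)/def2-SVP. The bond order of C2-C1 at the transition state, 0.39, and that of N8-H2, 0.36, are about the same, and the bond that breaks has a bond order of 0.51 for C2-H2 at the transition state. The three bonds of the chain show a bond order of 1.48 for N5-N8, a bond order of 1.45 for C3-N5 and a bond order of 1.29 for C3-C1. On the moving hydrogen the calculation places 0.12 e on H2 at the reactant end of the path and 0.19 e on H2 at the transition state. The receiving nitrogen has -0.29 e on N8 at the reactant end of the path and -0.39 e on N8 at the transition state. The alkene carbon that closes the ring has -0.14 e on C1 at the reactant end of the path and -0.07 e on C1 at the transition state. Along the path C2-H2 and N8-H2 change together. C2-C1 has made 42% of its change in bond order at the transition state, N8-H2 has made 40% of its change in bond order and C2-H2 has made 46% of its change in bond order. On average the three forming and breaking bonds stand at 43% of their change in bond order, with a synchronicity of 0.96 at the transition state. Last, the position of the saddle point: the blind forecast that the transition state would be central holds: the saddle point is central.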